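`C[C:8]1(C)[S:5][CH:9]=[CH:6][CH:2]=[C:3]1c1ccccn1>>C[C:8](C)=[C:3](c1ccccn1)/[CH:2]=[CH:6]\[CH:9]=[S:5]`

`C[C:8]1(C)[CH:3]=[CH:2][CH:6]=[CH:9][S:5]1>>C[C:8](C)=[CH:3]/[CH:2]=[CH:6]\[CH:9]=[S:5]`

The two reactions shown share their class: either one, taken from left to right as drawn, is a six-electron ring opening of a 2H-thiopyran, in which the bond from sulfur to the saturated ring carbon breaks, to an open-chain thiocarbonyl compound with a cis middle double bond.

The 2-pyridyl member carries a 2-pyridyl group on C3 where the hydrogen member carries a hydrogen atom; that is the one change between the two reactions. Each left-hand side is a six-membered ring of one sulfur and five carbon atoms. Its atoms run S5, C9, C6, C2, C3, C8 and back to S5, with double bonds at C6-C9 and C3-C2 and two methyl groups on C8. Each right-hand side is an open chain running C8, C3, C2, C6, C9, S5, with the two methyl groups at one end and sulfur at the other. For both members S5-C8 breaks. S5-C9 rises to a double bond, C8-C3 rises to a double bond and C2-C6 rises to a double bond. C3-C2 drops to a single bond and C6-C9 drops to a single bond. The varied group stands on C3 on each side. C3 is itself an atom whose bonds change, and on the left-hand side it is bonded to C8, one end of the bond that breaks. On the right-hand side C3 is the chain atom shared by C8-C3 and C3-C2.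

Right-hand side less left-hand side, taken between the reactant and the product, each at its lowest located minimum: that is either member's reaction energy; at neither level is a structure relaxed again: reactants and products stand as optimised at B3LYP-D3(BJ)/def2-SVP; reaction energies are ranked with their signs, the more negative being the lower, and not ranked at 1.0 kcal/mol or less apart; neither the kind of energy nor the medium changes: each number is an electronic reaction energy in the gas phase. Taken at B3LYP/def2-SVP, the reaction energy is 15.2 kcal/mol in the 2-pyridyl member's case and 6.4 kcal/mol in the hydrogen member's: a difference of 8.8 kcal/mol, and the hydrogen member lies lower. At B3LYP-D3(BJ)/def2-SVP the 2-pyridyl member shows a reaction energy of 18.1 kcal/mol, the hydrogen member one of 10.9 kcal/mol; the hydrogen member's reaction energy is the lower of the two, by 7.2 kcal/mol. Subtracting the 2-pyridyl member's reaction energy from the hydrogen member's gives the energy of a formal exchange: the hydrogen member's reaction forwards, the 2-pyridyl member's backwards. The shifts from B3LYP/def2-SVP to B3LYP-D3(BJ)/def2-SVP are +2.9 kcal/mol (the 2-pyridyl member) and +4.5 kcal/mol (the hydrogen member): the difference goes from -8.8 kcal/mol to -7.2 kcal/mol, a change of 1.6 kcal/mol. In this class, where 263 pairs of 242 reactions are counted, by size, reaction energies shift by 3.0 kcal/mol in the median and differences change by 0.3 kcal/mol; eight in ten differences change by no more than 1.5 kcal/mol; a lower member is named at B3LYP/def2-SVP in 220 pairs; at B3LYP-D3(BJ)/def2-SVP that member stays lower in 215, gives way in none, and the call is too close in 5; this pair was itself counted for the class. For one more pair from the class, the difference at B3LYP-D3(BJ)/def2-SVP can be put equal to the one at B3LYP/def2-SVP, a rule that is off by 1.5 kcal/mol or less eight times out of ten; the lower member stays the lower in 215 of 220 pairs that can be ranked; a difference changes by 0.3 kcal/mol in the median, a reaction energy on its own shifts by 3.0 kcal/mol: at least twice as much; what is measured is the change of level, not the error of either level. Carried over unchanged, this pair's difference would be off by 1.6 kcal/mol, outside the 1.5 kcal/mol allowed; the hydrogen member stays the lower member, at B3LYP/def2-SVP and at B3LYP-D3(BJ)/def2-SVP.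

How often such an estimate holds was counted on some computed cases of the class; for further cases it may hold less often.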